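`CC(=O)[N-:7]/[N+:5](C)=[N:6]/C(F)F.FC(F)(F)[C:4]#[CH:9]`

Two bonds have to be made here: N6-C4 and N7-C9. Two more change in the drawing: N6-N5 drops to a single bond, and C4-C9, a triple bond in the alkyne, ends up as a double bond. No drawn bond breaks outright. Here is the step as drawn, with labels on the reacting atoms: `CC(=O)[N-:7]/[N+:5](C)=[N:6]/C(F)F.FC(F)(F)[C:4]#[CH:9]>>CC(=O)[N:7]1[N:5](C)[N:6](C(F)F)[C:4](C(F)(F)F)=[CH:9]1`. The step drawn here, read from left to right, is a 1,3-dipolar cycloaddition of an azimine to an alkyne.

Note to self: read the structures properly, atom by atom. The chain of three nitrogens runs N7, N5, N6. N7 bears the acetyl group and the formal minus charge. N5, the middle nitrogen, bears the methyl group and the formal plus charge, and it is doubly bonded to N6. N6 bears the difluoromethyl group. On the alkyne, C4 bears the trifluoromethyl group and C9 bears the hydrogen. The two ends of the nitrogen chain are N7 and N6, and the two alkyne carbons are C9 and C4, so N7 pairs with C9 and N6 pairs with C4. The product as drawn holds a five-membered ring and no formal charges. Its ring atoms, in order, are N7, N5, N6, C4 and C9. The acetyl group stays on N7, the methyl group on N5, the difluoromethyl group on N6 and the trifluoromethyl group on C4.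

Conventions for these notes. Barriers are counted from the complex of the two partners; unless something else is named they are given in electronic energy, in the gas phase, at B3LYP-D3(BJ)/def2-SVP. Bond orders are Wiberg bond orders in the IAO basis.

From here on the atoms to watch are N6 and C4 on one side, N7 and C9 on the other. Where do these pairs stand at the opening of the stretch? At 3% of the stretch of the path in which the bonds change the electronic energy at B3LYP-D3(BJ)/def2-SVP in the gas phase is 5.5 kcal/mol above the complex of the two partners, with N6-C4 at 2.67 Å (bond order 0.06), N7-C9 at 2.54 Å (0.07).

Where does the transition state lie? The transition state lies at 44% of the stretch of the path in which the bonds change. Judged by how far the bond changes have come, the transition state is early. Along the path the bonds change in one stage.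

How high is the barrier? The calculation finds a barrier in electronic energy above the complex of the two partners at B3LYP-D3(BJ)/def2-SVP in the gas phase that comes to 10.9 kcal/mol. Beside it stands a barrier in electronic energy above the complex of the two partners at ωB97M-V/def2-TZVP//B3LYP-D3(BJ)/def2-SVP in the gas phase that comes to 14.4 kcal/mol.

And the two new bonds at the saddle point, N6-C4 and N7-C9: how far have they come? At 44% of the stretch of the path in which the bonds change the electronic energy at B3LYP-D3(BJ)/def2-SVP in the gas phase is 10.9 kcal/mol above the complex of the two partners, with N6-C4 at 2.26 Å (bond order 0.26), N7-C9 at 2.09 Å (0.34).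

The point at 44% of that stretch is not the path's end: its energy stands 76.0 kcal/mol above the minimum at the product end of the path. The step carries a reaction energy of -65.1 kcal/mol in electronic energy between the minima at the two ends of the path at B3LYP-D3(BJ)/def2-SVP in the gas phase.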